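`CC(C)[C:3]#[N+:1][O-:8].C[C:5](C=O)=[CH2:7]>>CC(C)[C:3]1=[N:1][O:8][C@:5](C)(C=O)[CH2:7]1`

`CC(C)[C:3]#[N+:1][O-:8].C[C:5](F)=[CH2:7]>>CC(C)[C:3]1=[N:1][O:8][C@@:5](C)(F)[CH2:7]1`

Each of the two reactions drawn here, read from left to right, is a 1,3-dipolar cycloaddition of a nitrile oxide to an alkene.

A single group separates the two reactions: on C5 of the alkene, the formyl member carries a formyl group and the fluoro member a fluorine atom. All other atoms of the drawings are shared. C5 also bears a methyl group and is double-bonded to C7, a methylene end. The partner in both members is the same nitrile oxide, in which C3 carries an isopropyl group and is triply bonded to N1, with N1 formally positive and O8 formally negative. In both reactions two bonds form: C3-C7 links the nitrile oxide carbon to the methylene end, and O8-C5 links its oxygen to the alkene carbon that bears the varied group. No bond is drawn as breaking outright. C7-C5 drops to a single bond, and C3-N1 drops to a double bond. The varied group therefore sits directly on C5, an atom that gains a bond. Each product is a five-membered ring of C3, N1, O8, C5 and C7; the isopropyl group remains on C3, and C5 holds the methyl group and, according to the member, the formyl group or the fluorine atom.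

The kind of energy and the level stay the same throughout: electronic energy, at B3LYP-D3(BJ)/def2-SVP; no lower barrier is named where the two lie within 1.0 kcal/mol; both members' barriers are counted from the separated molecules; both media are asked on one set of geometries, optimised in the gas phase.

The barriers in the gas phase are 6.1 kcal/mol for the formyl member and 9.8 kcal/mol for the fluoro member; the gap is 3.7 kcal/mol, and the lower barrier is the formyl member's.

The formyl member's barrier stands at 7.5 kcal/mol and the fluoro member's at 10.9 kcal/mol in a conductor-like polarizable continuum model of acetonitrile: the two lie 3.4 kcal/mol apart, and the formyl member has the lower barrier.

Going from the gas phase to the conductor-like model of acetonitrile, the barrier of the formyl member moves by +1.4 kcal/mol, that of the fluoro member by +1.1 kcal/mol; the gap between the two, counted as the fluoro member's barrier less the formyl member's, changes from +3.7 kcal/mol to +3.4 kcal/mol, by 0.3 kcal/mol.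

Across 781 counted pairs of 884 reactions in this class, by size, the median move is 1.6 kcal/mol for a barrier and 0.3 kcal/mol for a gap, and eight gaps of ten move by 0.7 kcal/mol or less; of the 445 pairs whose gap is called in the gas phase, the order is kept in the conductor-like model of acetonitrile by 388, turned round by 1 and too close to call for 56; this pair is among those counted.

With a further pair of the class in view, the gap in the gas phase stands for the gap in the conductor-like model of acetonitrile, give or take 0.7 kcal/mol in eight cases of ten; a single barrier is another matter: its median move, 1.6 kcal/mol, is at least twice the gap's, 0.3 kcal/mol; these numbers are on the change of medium alone, not on how true the continuum model is.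

This pair's gap moves by 0.3 kcal/mol, within the 0.7 kcal/mol that eight of ten keep; the order of the two holds, with the formyl member the lower in the gas phase as in the conductor-like model of acetonitrile.

How often such an estimate holds was counted on some computed cases of the class; for further cases it may hold less often.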